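`COc1ccc([C@@H:6](C)[c:1]2[n:5][o:2][c:7](=O)[o:3]2)cc1`

On C1 of a five-membered ring sits C6, a benzylic carbon that carries a methyl group, a hydrogen and a para-methoxyphenyl group, as drawn in `COc1ccc([C@@H:6](C)[c:1]2[n:5][o:2][c:7](=O)[o:3]2)cc1>>COc1ccc([C@@H:6](C)[N:5]=[C:1]=[O:3])cc1.O=[C:7]=[O:2]`. The ring runs through C1, N5, O2, C7 and O3 and closes back onto C1. C1 therefore has N5 on one side and O3 on the other, and it bears the only carbon substituent of the ring. N5 has no substituent beyond its two ring neighbours, and its neighbour O2 links it to C7. C7 is bonded to O2 and O3 and also bears an exocyclic carbonyl oxygen, so it carries three oxygen atoms and no carbon.

The product side shows where each of these atoms ends up. C6 is now attached to N5, and the chain from C6 runs through N5 and C1 to O3, an isocyanate group with double bonds on both sides of C1. The methyl group, the hydrogen and the para-methoxyphenyl group stay on C6. The second product is carbon dioxide, built from C7, O2 and the exocyclic oxygen.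

Counting the changes, one bond forms and three break. C6-N5 is the new bond. C6-C1 breaks. C1 and N5 are ring neighbours. N5-O2 breaks and C7-O3 breaks, which opens the ring at two places and sets the carbon dioxide unit free. C1-O3 rises to a double bond, and O2-C7 rises to a double bond. C6 is a stereocentre on both sides of the equation, and as drawn N5 takes the position of C1 with the same handedness. All of this belongs to one reaction step, with one saddle point between the ring and the two products. How high is that saddle point?

No structure was relaxed in a solvent: each number there rests on single points at the gas-phase geometries and is set against the gas phase; energies are electronic, at B3LYP-D3(BJ)/def2-SVP, the barrier counted from the minimum at the reactant end of the path; 0.5 kcal/mol or less counts as about the same. The calculation gives this step a barrier of 35.5 kcal/mol in the gas phase. Acetonitrile raises the barrier by 0.7 kcal/mol in the conductor-like model and raises it by 0.7 kcal/mol in SMD. Toluene raises the barrier by 0.4 kcal/mol in the conductor-like model and raises it by 0.4 kcal/mol in SMD: both count as about the same as in the gas phase. In the conductor-like model the barrier comes out about the same in acetonitrile and in toluene: 0.3 kcal/mol apart. The charges are IAO charges. The labelled atoms are C6 on the side chain and C1, N5, O2, C7 and O3 of the ring as drawn: at them C6-N5 forms, C6-C1, N5-O2 and C7-O3 break, C1-O3 rises to a double bond and O2-C7 rises to a double bond. At the transition state the labelled atoms bear 0.35 e more charge, signs aside, than at the reactant end of the path. Of every 100 steps computed alike whose labelled atoms bear over 0.10 e more charge, signs aside, at the transition state, acetonitrile in the conductor-like model lowers the barrier in 62, leaves it about the same in 21 and raises it in 17: this step is one of the 17 with the higher barrier; in SMD acetonitrile raises this step's barrier.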